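How does the ester `[CH3:5][C@H:9]([O:7][C:1](=[O:3])C(F)(F)F)C(=O)N(C)C` split into an alkene and an acid, and how high is the barrier on the way? C9 bears the dimethylamide group, one hydrogen, the methyl carbon C5 and the ester oxygen O7. O7 is joined to C1, and C1 carries the trifluoromethyl group and the carbonyl oxygen O3. H5 is one of the three hydrogens on C5. The step as drawn is `CN(C)C(=O)[C@H:9]([CH3:5])[O:7][C:1](C(F)(F)F)=[O:3]>>CN(C)C(=O)[CH:9]=[CH2:5].FC(F)(F)[C:1](=[O:7])[OH:3]`. The step drawn here, read from left to right, is an ester pyrolysis (syn elimination of an acid from a carboxylic or carbonic ester). H5-O3 forms, and H5-C5 and C9-O7 break. C5-C9 rises to a double bond, O7-C1 rises to a double bond and C1-O3 drops to a single bond. The reacting atoms H5, C5, C9, O7, C1 and O3 form a ring of six atoms at the transition state.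

From the structures one would expect the path to run in one stage through a single saddle, with the proton and the carboxylate delivered to each other inside the same cycle. The forecaster reasoned that the trifluoromethyl group would make the carboxylate a weaker base and a better leaving group, so that C9-O7 could stretch at low cost. The forecaster reasoned that the amide carbonyl would work against positive character on C9, but that it would also conjugate with the forming double bond. The forecaster concluded that the barrier should be lowered somewhat on balance. The forecaster reasoned that H5-C5 would already be lengthening, while H5-O3 would become short only near the saddle. The forecaster concluded that H5-C5 should change before H5-O3. The saddle should sit near the middle of the path, with the cleavage advanced and the proton still between two atoms.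

Now the calculation. The level is B3LYP-D3(BJ)/def2-SVP in the gas phase and the energies are given in electronic energy, unless something else is named; a barrier is counted from the minimum at the reactant end of the path. By bond order is meant the Wiberg bond order in the IAO basis. The bonds to look at are H5-O3, H5-C5 and C9-O7. At 3% of the stretch of the path in which the bonds change the electronic energy at B3LYP-D3(BJ)/def2-SVP in the gas phase is 18.7 kcal/mol above the minimum at the reactant end of the path, with H5-O3 at 1.96 Å (bond order 0.03), H5-C5 at 1.09 Å (0.91), C9-O7 at 1.58 Å (0.81).

Where does the transition state lie? The transition state comes at 77% of the stretch of the path in which the bonds change.

The same three bonds, H5-O3, H5-C5 and C9-O7, come up again close to that saddle. At 75% of the stretch of the path in which the bonds change the electronic energy at B3LYP-D3(BJ)/def2-SVP in the gas phase is 42.6 kcal/mol above the minimum at the reactant end of the path, with H5-O3 at 1.43 Å (bond order 0.26), H5-C5 at 1.23 Å (0.57), C9-O7 at 2.13 Å (0.29). The point at 75% of that stretch is not the path's end: its energy stands 40.5 kcal/mol above the minimum at the product end of the path. Next comes a reaction energy in electronic energy between the minima at the two ends of the path at B3LYP-D3(BJ)/def2-SVP in the gas phase that comes to 2.1 kcal/mol.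

How high is the barrier? The calculation gives a 47.3 kcal/mol barrier in electronic energy above the minimum at the reactant end of the path at ωB97M-V/def2-TZVP//B3LYP-D3(BJ)/def2-SVP in the gas phase. Along the path itself stands a 42.6 kcal/mol barrier in electronic energy above the minimum at the reactant end of the path at B3LYP-D3(BJ)/def2-SVP in the gas phase. The blind forecast of 41.0 kcal/mol for the barrier in electronic energy above the minimum at the reactant end of the path at B3LYP-D3(BJ)/def2-SVP in the gas phase came out 1.6 kcal/mol too low, which counts as a hit.

Do the bonds change together or one after the other? The blind forecast that the path would run in one stage holds: along the path the bonds change in one stage. C9-O7 reaches half of its change at 62% of the stretch of the path in which the bonds change, H5-O3 reaches half of its change at 78% of that stretch and H5-C5 reaches half of its change at 79% of that stretch. C9-O7 is further along than H5-C5 at the transition state, and at the transition state, H5-C5 and H5-O3 are about equally far along. On the sequence of the two bonds to H5, the blind forecast that H5-C5 would change before H5-O3 along the path stays open: the calculation does not settle it. As for the place of the saddle, the blind forecast that the transition state would be central holds: judged by how far the bond changes have come at the transition state, 53% on average (under 40% early, over 60% late), the transition state is central; the per cent of the stretch says where it lies on the way, which is another measure.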